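Question: how high is the barrier for the addition of `[H][H]` across the carbonyl group of `[O:4]=[c:6]1[nH]cn[nH]1`, and what do the several levels of theory give for it?

Answer. Two bonds have to be made and one has to be broken. O4-Ha forms and C6-Hb forms, while Ha-Hb breaks. C6-O4, drawn double in the reactant, drops to a single bond in `OC1NC=NN1`. The whole change, with the labels on the reacting atoms, is `[H][H].c1n[nH][c:6](=[O:4])[nH]1>>C1=NN[CH:6]([OH:4])N1`.

The ring compound is a five-membered ring in which C6 stands between two ring nitrogens, each of them bearing a hydrogen, and carries O4 outside the ring. In the product C6 has four single bonds: to the two nitrogens, to O4 and to Hb. O4 now holds Ha as a hydroxyl group. The carbon-nitrogen double bond on the other side of the ring is drawn unchanged.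

Both hydrogen atoms come from the same molecule and end on two atoms that are bonded to each other. At the saddle point the reacting atoms O4, Ha, Hb and C6 form a ring of four atoms. The saddle point and the minima on both sides of it were optimised at B3LYP-D3(BJ)/def2-SVP in the gas phase; every other level named below is a single point on those geometries.

Two things are open. How high does the saddle point lie above the two separated molecules? And how far apart are the values that the other levels give for this one step?

The convention comes before the energies: what follows is electronic energy at B3LYP-D3(BJ)/def2-SVP in the gas phase wherever nothing else is named, with each barrier counted from the separated molecules.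

Taking the geometry's own level and then the other three in turn, the barrier in electronic energy above the separated molecules in the gas phase, always with the saddle point and the minima on both sides as optimised at B3LYP-D3(BJ)/def2-SVP, comes to 65.5 kcal/mol at B3LYP-D3(BJ)/def2-SVP, 67.3 kcal/mol at B3LYP/def2-SVP, 68.9 kcal/mol at M06-2X/def2-TZVP and 66.5 kcal/mol at ωB97M-V/def2-TZVP.

Now the shifts against the geometry's own level, in the same order of levels. For the variant that lacks the dispersion term, in electronic energy in the gas phase, the change from B3LYP-D3(BJ)/def2-SVP to B3LYP/def2-SVP//B3LYP-D3(BJ)/def2-SVP raises the barrier, counted from the separated molecules, by 1.8 kcal/mol. For the next level in the row, in electronic energy in the gas phase, the change from B3LYP-D3(BJ)/def2-SVP to M06-2X/def2-TZVP//B3LYP-D3(BJ)/def2-SVP raises the barrier, counted from the separated molecules, by 3.4 kcal/mol.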